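Notes on this one. What the forecaster could see: the structures, the bonds that change, the level, the medium and what was asked. What it could not see: any number of the calculation. So I start where it started, with the drawing. The step as drawn is `C[C:10]1=[CH:7][C@H:2]2[CH2:3][CH2:1][C@@H:5]1[C:11](C#N)=[C:9]2C#N>>C[c:10]1[cH:7][cH:2][c:9](C#N)[c:11](C#N)[cH:5]1.[CH2:3]=[CH2:1]`. The step drawn here, read from left to right, is a retro-Diels-Alder loss of an alkene from a bicyclooctadiene to an arene.

Reading the reactant atom by atom: C10 carries the methyl group and is double-bonded to C7. C7 is joined to C2, a bridgehead. From C2 the bridge runs through C3 and C1 to the other bridgehead, C5, and C5 is joined back to C10. C5 also holds C11, C11 is double-bonded to C9, and C9 goes back to C2. C11 and C9 each carry a cyano group. Two bonds break, C2-C3 and C5-C1, and each lies between a bridgehead and a methylene of the bridge. C1-C3 rises to a double bond. C3 and C1 leave as `C=C`. What remains is the ring C10, C7, C2, C9, C11, C5, which ends up as `C[c:10]1[cH:7][cH:2][c:9](C#N)[c:11](C#N)[cH:5]1`, with the methyl group on C10 and the cyano groups on the neighbours C11 and C9.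

Now the forecaster's reasoning, from those structures alone. The forecaster reasoned that forming the arene ring should release a good deal of energy. The forecaster expected that drive to lower the barrier, compared with a step that gives a plain diene. It judged that the same drive should pull the transition state toward the reactant side. The forecaster judged the two breaking bonds to be nearly equivalent, each running from a bridgehead to a methylene. It expected them to be close to one another in length at the transition state. Both should be stretched there, longer than a bond yet well short of separation. The forecaster concluded that the transition state would be early.

On to the calculation, beginning with the two bonds that break. The optimised reactant has C2-C3 measuring 1.57 Å at the reactant end of the path and C5-C1 measuring 1.57 Å. Now the same two bonds at the top of the path, one at a time. The calculation has C2-C3 measuring 2.13 Å at the transition state. The forecast of 2.20 Å for C2-C3 proved 0.07 Å too long, which counts as a hit. The other bond comes in with C5-C1 measuring 2.10 Å. The forecast of 2.22 Å for C5-C1 proved 0.12 Å too long, which counts as a hit. Side by side, C2-C3 at the transition state, 2.13 Å, and C5-C1, 2.10 Å, are about the same.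

Next I want charges and bond orders. The bond orders are of Wiberg's kind, in the IAO basis and the charges are IAO charges, at B3LYP-D3(BJ)/def2-SVP. Take the charges on the two bridge carbons. The calculation places -0.23 e on C1 at the reactant end of the path, then -0.27 e on C1 at the transition state. Its neighbour in the bridge has -0.23 e on C3 at the reactant end of the path, then -0.27 e on C3 at the transition state. At the bridgehead C2 there is -0.11 e on C2 at the reactant end of the path, then -0.09 e on C2 at the transition state. The bridgehead C5 has -0.11 e on C5 at the reactant end of the path, then -0.10 e on C5 at the transition state.

Now the bond orders, ring included. The bonds that break stand at a C2-C3 bond order of 0.45 and a C5-C1 bond order of 0.46. Around C2 the ring has a C2-C7 bond order of 1.22 and a C2-C9 bond order of 1.18. Around C5 it has a C10-C5 bond order of 1.18 and a C5-C11 bond order of 1.18. The two drawn double bonds of the ring have a C7-C10 bond order of 1.63 and a C11-C9 bond order of 1.46. The bridge itself has a C1-C3 bond order of 1.44.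

How far along is the saddle point, then? C2-C3 stands at 53% of its change in bond order, and C5-C1 stands at 52% of its change in bond order. At the transition state, C2-C3 and C5-C1 are about equally far along. Along the path C2-C3 and C5-C1 change together. The path runs in one stage. The two breaking bonds have made 52% of their change in bond order on average at the transition state. The blind forecast that the transition state would be early does not hold: the transition state is central.

That leaves the height of the climb. Here the level is PBE0-D3(BJ)/def2-SVP//B3LYP-D3(BJ)/def2-SVP in the gas phase, energies are told in electronic energy and a barrier is measured from the minimum at the reactant end of the path, save where something else is named. Starting from the medium, the barrier, counted from the minimum at the reactant end of the path, falls by 1.3 kcal/mol on the way from the gas phase into a conductor-like polarizable continuum model of acetonitrile, at B3LYP-D3(BJ)/def2-SVP, in electronic energy. Changing the continuum model, the barrier, counted from the minimum at the reactant end of the path, moves by 0.5 kcal/mol on the way from the gas phase into the SMD (solvation model based on density) continuum model of acetonitrile, at B3LYP-D3(BJ)/def2-SVP, in electronic energy: the two values count as about the same. For the height itself, one set of structures, the saddle point and the minima on both sides as optimised at B3LYP-D3(BJ)/def2-SVP, gives a barrier in electronic energy above the minimum at the reactant end of the path in the gas phase of 31.0 kcal/mol at B3LYP-D3(BJ)/def2-SVP, 33.8 kcal/mol at M06-2X/def2-TZVP, 36.9 kcal/mol at ωB97M-V/def2-TZVP, 37.8 kcal/mol at ωB97X-D/6-311+G(d,p) and 37.4 kcal/mol at PBE0-D3(BJ)/def2-SVP. The blind forecast of 30.0 kcal/mol for the barrier in electronic energy above the minimum at the reactant end of the path at PBE0-D3(BJ)/def2-SVP//B3LYP-D3(BJ)/def2-SVP in the gas phase proved 7.4 kcal/mol too low.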